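Note to self, start from the drawing: `C[Si](C)(C)C[C@H:5](C)[C:7](=O)[CH:3]=[N+:2]=[N-:4]>>C[Si](C)(C)C[C@H:5](C)[CH:3]=[C:7]=O.[N:2]#[N:4]`.

The step drawn here, read from left to right, is a Wolff rearrangement.

The left side is one molecule, the diazo ketone `C[C@@H:5](C[Si](C)(C)C)[C:7](=O)[CH:3]=[N+:2]=[N-:4]`. C5 is a stereocentre that carries a methyl group and a trimethylsilylmethyl group and is bonded to the carbonyl carbon C7; the silicon stands one carbon away from C5. C3, on the other side of C7, carries one hydrogen and is bonded to N2 of the diazo group. N2 has a formal positive charge and the terminal N4 a formal negative charge. The right side is two molecules: the ketene `C[C@H](C=C=O)C[Si](C)(C)C` and dinitrogen `N#N`.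

C5-C3 forms, and this is the one new bond on the product side, joining the stereocentre directly to the former diazo carbon. C5-C7 breaks. C3-N2 breaks as well, and that is the bond that frees the two nitrogens as a separate molecule. C7-C3 rises to a double bond, and C7 now has double bonds to C3 and to the oxygen. N2-N4 is drawn double on the left and triple on the right, and neither nitrogen has a formal charge on the right.

A reaction energy here is the product side's energy less the reactant side's, taken between the separate, relaxed molecules of the two sides; the class is one in which one molecule becomes two; everything here is at B3LYP-D3(BJ)/def2-SVP in the gas phase, the geometries and harmonic frequencies too.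

This step's reaction energy: -20.8 kcal/mol in electronic energy, -23.9 kcal/mol with zero-point energy; the correction is -3.1 kcal/mol.

The correction is a change in zero-point energy, the energy that every vibration keeps even at absolute zero: two molecules made from one have fewer vibrations together than the one had.

Taking every class together, over 8,144 computed steps in which one molecule becomes two, none larger than 24 non-hydrogen atoms, -3.8 kcal/mol is the median correction, and from -5.0 kcal/mol to -2.4 kcal/mol lie four in five; a step of an unknown class can go by this: take 3.8 kcal/mol off its electronic reaction energy, give or take 1.4 kcal/mol.

In this class by itself 110 steps are counted: a median correction of -2.9 kcal/mol, with four in five from -3.0 kcal/mol to -2.7 kcal/mol; this step's own correction lies under that range.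

With the class known, take 2.9 kcal/mol off a further step's electronic reaction energy to get the one with zero-point energy, with a margin of 0.2 kcal/mol (how far that range reaches from its median); such a margin covers the correction alone and says nothing of how accurate either reaction energy is.

This step by the coarser rule: -24.6 kcal/mol, against -23.9 kcal/mol from the calculation, a gap of 0.7 kcal/mol, inside that rule's margin of 1.4 kcal/mol.

The class's rule yields -20.8 kcal/mol less 2.9 kcal/mol, that is -23.7 kcal/mol, and leaves 0.2 kcal/mol to the computed -23.9 kcal/mol: inside the class's margin of 0.2 kcal/mol; on this step the class's rule is the closer of the two; a step beyond the end of the class's range that lies nearer the median can still lie inside the class's margin, which is that range's longer side. On the same geometries the more reliable ωB97M-V/def2-TZVP gives this step an electronic reaction energy of -32.3 kcal/mol.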